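`CC(C)O/[C:1](=[C:5](\C)[O:8][C:7](C)=O)[C:9](C(F)(F)F)=[O:2]`

The bond O2-C7 forms and the bond O8-C7 breaks, and with that the acetyl group, whose carbonyl carbon is C7, passes from the oxygen O8 to the oxygen O2. The reaction as drawn is `CC(C)O/[C:1](=[C:5](\C)[O:8][C:7](C)=O)[C:9](C(F)(F)F)=[O:2]>>CC(C)O/[C:1]([C:5](C)=[O:8])=[C:9](\C(F)(F)F)[O:2][C:7](C)=O`. The reactant, `C[C:7](=O)[O:8]/[C:5](C)=[C:1](/OC(C)C)[C:9](=[O:2])C(F)(F)F`, is an open-chain molecule with a carbon-carbon double bond between C1 and C5. C5 carries a methyl group and the oxygen O8, and O8 carries the acetyl group. C1 carries an isopropoxy group, attached through its oxygen, and the carbon C9. C9 is a ketone carbon: it is double-bonded to O2 and carries a trifluoromethyl group. The acetyl group thus stands on the oxygen at one end of the chain O8, C5, C1, C9, O2, and the free carbonyl oxygen stands at the other end of that chain.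

The bonds of this chain change their drawn order in the same step: C9-C1 rises to a double bond, C5-O8 rises to a double bond, O2-C9 drops to a single bond and C1-C5 drops to a single bond. The product is `C[C:7](=O)[O:2]/[C:9](=[C:1](/OC(C)C)[C:5](C)=[O:8])C(F)(F)F`. Its carbon-carbon double bond joins C1 and C9. C9 keeps its trifluoromethyl group and now carries O2, which holds the acetyl group. C5 keeps its methyl group and is now a ketone carbon with O8 as its carbonyl oxygen, so that C5 and its methyl group make up a second acetyl group, attached to C1. C1 keeps the isopropoxy group. In the reactant the acetyl group stands on the oxygen next to the carbon with the methyl group; in the product it stands on the oxygen next to the carbon with the trifluoromethyl group.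

A card of this reaction's class is counted over 35 reactions that we have computed ourselves, each with a path that joins its two ends; each is, as drawn, a 1,5-shift of an acyl group between the two oxygens of an enol ester of a 1,3-dicarbonyl compound; all of them start from an enol formate, acetate or other ester formed at the acetyl group of a 1,3-diketone, or an enol acetate formed at the formyl group of a 3-oxoaldehyde, and have 14 to 23 non-hydrogen atoms in all; the same holds of this reaction, which is not one of them. At ωB97M-V/def2-TZVP//B3LYP-D3(BJ)/def2-SVP in the gas phase, all energies are electronic; a barrier counts from the minimum at the reactant end of the path. On the card the middle eight tenths of the barriers run from 12.4 kcal/mol to 16.6 kcal/mol, around a median of 14.5 kcal/mol: that median is the estimate for this reaction. How far such an estimate carries, the members show: left out in turn and given the median of the others, they are missed by 1.1 kcal/mol on the mean; for 77% of them the estimate lies within two kcal/mol. For this reaction the calculation gives a barrier of 17.3 kcal/mol. That lies over the upper end of the span of the card's middle eight tenths. The estimate missed by 2.8 kcal/mol, too low; that is larger than the card's mean error of 1.1 kcal/mol. At the saddle point, for O2-C7 the card's middle eight tenths run from 1.67 Å to 1.78 Å; the median of all, 1.75 Å, is the estimate; the calculated length, 1.76 Å, lies 0.01 Å from it; for O8-C7 the card's middle eight tenths run from 1.68 Å to 1.80 Å; the median of all, 1.76 Å, is the estimate; the calculated length, 1.77 Å, lies 0.01 Å from it. By how far its bonds have changed, this is a central transition state.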